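The ring of atoms in which the bonds change in `C/[C:3](O)=[C:9](/O)N[CH:2]=[O:7]>>C[C:3]1(O)[O:7][CH:2]2N[C:9]21O` holds four atoms at the saddle point: C3, C9, C2 and O7. The class of this step gathers steps that start from one molecule, drawn from a public data set and recomputed at one level, in each of which, as here, a carbon-carbon bond forms, a carbon-oxygen bond forms, a carbon-carbon double bond becomes a single bond and a carbon-oxygen double bond becomes a single bond. Membership goes by the changing bonds and by which of them share an atom, not by what else the molecule bears; the largest member has 9 non-hydrogen atoms. The reactant, `C/[C:3](O)=[C:9](/O)N[CH:2]=[O:7]`, is an open chain with one carbon-carbon double bond, C9-C3, and one carbon-oxygen double bond, C2-O7. C3 bears a methyl group and a hydroxyl group. C9 bears a hydroxyl group and a nitrogen that carries one hydrogen. That nitrogen joins C9 to C2, the carbon of a formyl group, which bears one hydrogen besides its double bond to O7. Two bonds form in this step: the new bond C9-C2 joins the nitrogen-bearing carbon of the carbon-carbon double bond to the formyl carbon, and the new bond C3-O7 joins the other carbon of that double bond to the formyl oxygen. C9-C3 drops to a single bond, and C2-O7 drops to a single bond. The product, `C[C:3]1(O)[O:7][CH:2]2N[C:9]21O`, is bicyclic: a new four-membered ring holding O7 and a new three-membered ring holding the nitrogen share the C9-C2 bond. O7 now bears two single bonds, to C3 and C2, and C3, C9 and C2 each bear four single bonds. Measured from the minimum at the reactant end of the path, the two barriers share one level, B3LYP-D3(BJ)/def2-SVP in the gas phase, which also gave geometries and harmonic frequencies; in this class one molecule passes through the saddle point. Zero-point energy is what a molecule's vibrations keep at absolute zero; a barrier takes in its change from starting point to saddle point. For this step the calculation gives 81.2 kcal/mol in electronic energy and 79.6 kcal/mol with zero-point energy: its correction is -1.6 kcal/mol. 107 steps of the class are counted: their median correction is -1.6 kcal/mol, and four of five run from -2.5 kcal/mol to -1.0 kcal/mol; this step's correction lies inside that range. Taking 1.6 kcal/mol off the electronic barrier of each of these steps gave the one with zero-point energy to within 0.9 kcal/mol in at least four cases in five: the margin to keep. On this step the rule predicts 79.6 kcal/mol, the calculation finds 79.6 kcal/mol, 0.0 kcal/mol away, inside the margin.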